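Question: for the step `C[C:5](/[N:9]=[CH:1]\[CH3:2])=[CH2:3]>>C[C:5](=[N+:9]=[CH-:1])[CH2:3][CH3:2]`, how high is the barrier, how long are the two changing carbon-carbon bonds at the saddle point, and where along the path does the saddle point lie?

The forecaster thought at once of an alkyl migration within one molecule. As drawn, the methyl carbon C2 sits on the imine carbon C1 in `[CH2:3]=[C:5](C)/[N:9]=[CH:1]\[CH3:2]`. In `[CH-:1]=[N+:9]=[C:5](C)[CH2:3][CH3:2]` it sits on C3, the former methylene end. C2-C1 breaks and C2-C3 forms. Between C1 and C3 lie N9 and C5, and the product is drawn with a positive formal charge on N9 and a negative one on C1.

The forecaster reasoned that a saturated carbon would have to bridge two termini that are not neighbours. It reasoned that a methyl group could offer only a single sigma orbital to both termini at once. The forecaster argued that such a carbon has neither a lone pair nor an empty orbital to support a bridged arrangement. A costly migration was therefore expected, and the forecaster committed to a barrier on that ground.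

The forecaster judged the charge-separated product to be much poorer in energy than the conjugated reactant. A step of that kind should, to the forecaster, have a saddle point that looks like the product. The forecaster concluded that the transition state would be late. It pictured the new bond as already fairly well made, and it expected the old bond to be the longer of the two. Both distances were expected in the range usual for a carbon moving between two unsaturated centres.

Now the computed geometry. The bond that gives way starts as C2-C1 at 1.50 Å at the reactant end of the path. At the saddle point the optimised structure has C2-C1 at 2.24 Å at the transition state. The forecast of 2.25 Å for C2-C1 came out 0.01 Å too long, which counts as a hit. The new bond appears there as C2-C3 at 2.08 Å. For this contact, the forecast of 2.10 Å for C2-C3 came out 0.02 Å too long, which counts as a hit. Once the migration is complete the structure shows C2-C3 at 1.53 Å at the product end of the path.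

The position of the saddle point is read from bond orders; by bond order is meant the Wiberg bond order in the IAO basis, by charge the IAO charge, at B3LYP-D3(BJ)/def2-SVP. The calculation finds C2-C3 with a bond order of 0.53 at the transition state and C2-C1 with a bond order of 0.43. Measured against the whole change, C2-C3 stands at 51% of its change in bond order, and C2-C1 stands at 58% of its change in bond order. The two forming and breaking bonds have made 55% of their change in bond order on average. As to the path itself, the path runs in one stage. On where the saddle point lies: the blind forecast that the transition state would be late does not hold: the saddle point is central.

The energies remain, and a convention comes with them: what follows is electronic energy at ωB97M-V/def2-TZVP on geometries from B3LYP-D3(BJ)/def2-SVP in the gas phase wherever nothing else is named, with each barrier counted from the minimum at the reactant end of the path. The product end lies at a reaction energy of 29.6 kcal/mol in electronic energy between the minima at the two ends of the path at ωB97M-V/def2-TZVP//B3LYP-D3(BJ)/def2-SVP in the gas phase. The geometry method itself yields an 88.0 kcal/mol barrier in electronic energy above the minimum at the reactant end of the path at B3LYP-D3(BJ)/def2-SVP in the gas phase. A second functional gives a 92.7 kcal/mol barrier in electronic energy above the minimum at the reactant end of the path at M06-2X/def2-TZVP//B3LYP-D3(BJ)/def2-SVP in the gas phase. The climb to the saddle point comes out as a 92.3 kcal/mol barrier in electronic energy above the minimum at the reactant end of the path at ωB97M-V/def2-TZVP//B3LYP-D3(BJ)/def2-SVP in the gas phase. Against that number, the blind forecast of 60.0 kcal/mol for the barrier in electronic energy above the minimum at the reactant end of the path at ωB97M-V/def2-TZVP//B3LYP-D3(BJ)/def2-SVP in the gas phase came out 32.3 kcal/mol too low.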